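A: On the left of `O=C(C)N[C@H]1CN2/C(SC[C@@H:8]2[C@H:6]([C@H]1O)[O:7][C:4](C)=[O:3])=N/CCCCCCCC>>C(/N=C1\SC[C:8]2=[CH:6][C@@H](O)[C@@H](NC(C)=O)CN12)CCCCCCC.C[C:4](=[O:7])[OH:3]`, C6 carries the acetate group through O7, with C4 as its carbonyl carbon and O3 as its carbonyl oxygen. Next to C6 stands C8, which bears H8, the ring nitrogen and a methylene group tied to sulfur. The reaction is a loss of acetic acid from an acetate.

B: Which bonds have to change?

A: C6-O7 breaks, C8-H8 breaks and O3-H8 forms. C4-O3 falls to a single bond, while O7-C4 and C8-C6 each rise to a double bond.

B: Where does H8 go, and what remains of the ring system?

A: H8 goes to O3 of the acetic acid. The other product keeps both rings and has a double bond between C8 and C6.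

B: Before any number, what should these groups do to the barrier?

A: The forecaster reasoned that a secondary carbon such as C6 would carry positive charge better than a primary one. The forecaster argued that the oxygen and nitrogen substituents on the ring would disfavour that charge and raise the barrier slightly. The forecaster thought that the nitrogen would make H8 more acidic and that the new alkene would gain conjugation with that nitrogen.

B: And the proton at the saddle point?

A: The forecaster reasoned that C6-O7 would break early and leave O3 strongly basic. The proton should be roughly shared and slightly past its midpoint. The forecaster expected O3-H8 to be a little shorter than C8-H8.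

B: What are the actual distances?

A: For reference, the optimised structures have C6-O7 of length 1.45 Å at the start of the path and C8-H8 at 1.10 Å at the path's start, beside O3-H8 at 0.98 Å in the path's last minimum. The calculation places O3-H8 at 1.41 Å and C6-O7 at 2.15 Å and C8-H8 at 1.27 Å at the saddle. The forecast of 1.28 Å for O3-H8 ended up 0.13 Å too short. The forecast of 1.33 Å for C8-H8 proved 0.06 Å too long.

B: How do the bonds compare in electronic terms?

A: Bond orders are of Wiberg's kind, by GFN2-xTB. The saddle point has C6-O7 with a bond order of 0.21 at the saddle, C8-H8 with a bond order of 0.50 and O3-H8 with a bond order of 0.29. The acetate unit has C4-O3 with a bond order of 1.44 and O7-C4 with a bond order of 1.46, and the ring has C8-C6 with a bond order of 1.31.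

B: How large is the barrier?

A: Counting starts at the minimum at the start of the path, with gas-phase electronic energy. The energies and coordinates come from the neural network potential OrbMol v2. The potential imitates ωB97M-V in def2-TZVPD. A small network trained on similar steps at the potential's target DFT level corrected the electronic energies. The computation yields a barrier that comes to 52.5 kcal/mol. The blind guess of 43.0 kcal/mol for the barrier was 9.5 kcal/mol too low. A single initial conformer underlies the barrier.

B: And where does the step finish?

A: The step comes with a -6.9 kcal/mol reaction energy, from the first minimum to the last, where the products lie together as one complex. The electronic energies include no zero-point energy, and a hydrogen moves in this step. A hydrogen bond that is not drawn joins a hydroxyl hydrogen to O7 in the transition state and at the end.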